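On the diazo side, `Clc1ccc([CH:4]=[N+:1]=[N-:3])cc1`, C4 carries one hydrogen and a benzene ring with a chlorine para to it, and it is joined by a double bond to N1. N1 bears the formal positive charge and the terminal N3 the formal negative charge, so C4, N1 and N3 make an unbranched chain of three atoms. On the other side, `NC(=O)[CH:8]=[CH2:5]` has a carbon-carbon double bond between C8 and C5. C8 carries one hydrogen and the primary amide group, whose carbonyl carbon is bonded directly to C8, and C5 is a methylene end. The product as drawn is `NC(=O)[C@H:8]1[C@@H:4](c2ccc(Cl)cc2)[N:1]=[N:3][CH2:5]1`. It holds a five-membered ring, made of C8, C4, N1, N3 and C5 in that order, and it carries no formal charges.

Setting the drawings side by side gives the bond changes. The chain of three atoms adds across the two alkene carbons, and this is a cycloaddition. C4-C8 forms and N3-C5 forms, in the same step. The orientation can be read from the product: C4 with its aryl ring is bonded to C8 with its amide group, so the two substituted carbons are ring neighbours, and the methylene carbon C5 is bonded to N3. C4-N1 drops to a single bond, and C8-C5 drops to a single bond. N3-N1 is drawn as a double bond on both sides. No atom is lost: every atom of both reactants stands in the product. C4 and C8 are stereocentres in the product, each drawn with a defined configuration. In the transition state of this step the amide carbonyl group is s-trans to the C8-C5 double bond, with the reacting atoms forming a ring of five atoms.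

Each number in a solvent rests on single points at the gas-phase geometries, in electronic energy at B3LYP-D3(BJ)/def2-SVP, and is set against the gas phase; the barrier is counted from the complex of the two partners; up to 0.5 kcal/mol counts as about the same. For this step the calculation gives a barrier of 16.3 kcal/mol in the gas phase. In acetonitrile the conductor-like model lowers the barrier by 1.2 kcal/mol and SMD lowers it by 1.4 kcal/mol. In toluene the conductor-like model lowers the barrier by 0.6 kcal/mol and SMD lowers it by 0.7 kcal/mol. Acetonitrile leaves the barrier 0.6 kcal/mol below where toluene leaves it, both in the conductor-like model. Charges are IAO charges. The labelled atoms are the diazo carbon C4, the nitrogens N1 and N3, and the alkene carbons C8 and C5; at them C4-C8 and N3-C5 form, C4-N1 and C8-C5 drop to a single bond, and N3-N1 is drawn double on both sides. The labelled atoms bear 0.24 e less charge, whatever its sign, at the transition state than at the reactant end of the path. Take 100 steps computed alike whose labelled atoms bear over 0.10 e less charge, signs aside, at the transition state: acetonitrile in the conductor-like model lowers the barrier in 31 of them, leaves it about the same in 35 and raises it in 34; this step is among the 31 with the lower barrier; in SMD acetonitrile lowers this step's barrier.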